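Groups first, as drawn in `O=[N+]([O-])/[CH:3]=[CH:5]/[CH:7]=[CH2:2].Fc1cccc(C[CH:1]=[O:8])c1>>O=[N+]([O-])[C@H:3]1[CH:5]=[CH:7][CH2:2][O:8][C@H:1]1Cc1cccc(F)c1`. The nitro group sits on C3, one end of the chain C3, C5, C7, C2, and the far end, C2, is a bare methylene end. On the other partner, the aldehyde carbon C1 holds O8 and a benzyl arm whose ring bears a fluorine. Two bonds form, C3-C1 and C2-O8, and they close a six-membered ring with O8 in it. C3-C5, C7-C2 and C1-O8 each drop to a single bond, and C5-C7 rises to a double bond. The step drawn here, read from left to right, is a hetero-Diels-Alder reaction of a diene with a heterodienophile. The transition state on this path is endo, its reacting atoms forming a ring of six.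

The forecaster reasoned that the nitro group would make the diene a poor nucleophile toward a carbonyl. It reasoned that C3 would be the least nucleophilic position and that C1 would have to reach exactly that carbon, but that ranking is mistaken, since the nitro group draws π density mainly from C5 and C2. The forecaster concluded that neither an inverse-demand nor a normal-demand pairing would be favourable. For the overall energy, trading a carbonyl double bond and a carbon-carbon double bond for two new single bonds should release energy. The forecaster expected less release than in an all-carbon cycloaddition. It also expected the product to give up the conjugation between the nitro group and the diene.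

Convention for these notes: unless the sentence names something else, read every energy as electronic energy at ωB97M-V/def2-TZVP on geometries from B3LYP-D3(BJ)/def2-SVP in the gas phase and every barrier as measured from the separated molecules. The calculation finds a 20.7 kcal/mol barrier at ωB97M-V/def2-TZVP//B3LYP-D3(BJ)/def2-SVP in the gas phase, in electronic energy, above the separated molecules. The blind forecast of 29.0 kcal/mol for the barrier in electronic energy above the separated molecules at ωB97M-V/def2-TZVP//B3LYP-D3(BJ)/def2-SVP in the gas phase came out 8.3 kcal/mol too high.

Same saddle point, other kinds of energy. Next on the ladder comes a 23.1 kcal/mol barrier at ωB97M-V/def2-TZVP//B3LYP-D3(BJ)/def2-SVP in the gas phase, in electronic energy with zero-point energy, above the separated molecules. The enthalpy rung holds a 22.0 kcal/mol barrier at ωB97M-V/def2-TZVP//B3LYP-D3(BJ)/def2-SVP in the gas phase, in enthalpy, above the separated molecules. The free energy of activation is the free energy of the saddle point minus that of the starting molecules in their standard state, the quantity a rate expression takes. The harmonic treatment gives a 38.1 kcal/mol barrier at ωB97M-V/def2-TZVP//B3LYP-D3(BJ)/def2-SVP in the gas phase, in free energy (harmonic, 1 atm), above the separated molecules. Handling the low modes after Grimme gives a 38.5 kcal/mol barrier at ωB97M-V/def2-TZVP//B3LYP-D3(BJ)/def2-SVP in the gas phase, in free energy (low modes after Grimme, 1 atm), above the separated molecules. Changing the standard state brings a 36.2 kcal/mol barrier at ωB97M-V/def2-TZVP//B3LYP-D3(BJ)/def2-SVP in the gas phase, in free energy (harmonic, 1 M), above the separated molecules. The same change on the low-mode treatment brings a 36.6 kcal/mol barrier at ωB97M-V/def2-TZVP//B3LYP-D3(BJ)/def2-SVP in the gas phase, in free energy (low modes after Grimme, 1 M), above the separated molecules.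

Now the methods, back in bare electronic energy: on the geometries optimised at B3LYP-D3(BJ)/def2-SVP, the saddle point's and those of the minima on both sides, the barrier in electronic energy above the separated molecules in the gas phase comes to 13.6 kcal/mol at B3LYP-D3(BJ)/def2-SVP, 15.7 kcal/mol at M06-2X/6-31G(d), 20.6 kcal/mol at ωB97X-D/6-311+G(d,p), 22.8 kcal/mol at ωB97X-D/def2-TZVP and 20.7 kcal/mol at ωB97M-V/def2-TZVP. Taken one at a time, with B3LYP-D3(BJ)/def2-SVP as the reference, M06-2X/6-31G(d)//B3LYP-D3(BJ)/def2-SVP gives a barrier, counted from the separated molecules, that is 2.1 kcal/mol higher, in electronic energy in the gas phase. Next, with B3LYP-D3(BJ)/def2-SVP as the reference, ωB97X-D/6-311+G(d,p)//B3LYP-D3(BJ)/def2-SVP gives a barrier, counted from the separated molecules, that is 7.0 kcal/mol higher, in electronic energy in the gas phase. And for the remaining one, with B3LYP-D3(BJ)/def2-SVP as the reference, ωB97X-D/def2-TZVP//B3LYP-D3(BJ)/def2-SVP gives a barrier, counted from the separated molecules, that is 9.2 kcal/mol higher, in electronic energy in the gas phase.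

Where the step leads. The step closes with a -15.2 kcal/mol reaction energy at ωB97M-V/def2-TZVP//B3LYP-D3(BJ)/def2-SVP in the gas phase, in electronic energy, between the minima at the two ends of the path. The path also gives a -12.3 kcal/mol reaction energy at B3LYP-D3(BJ)/def2-SVP in the gas phase, in electronic energy, between the minima at the two ends of the path. The step also carries a -27.5 kcal/mol reaction energy at ωB97M-V/def2-TZVP//B3LYP-D3(BJ)/def2-SVP in the gas phase, in electronic energy, between the separate, relaxed molecules of the two sides. The blind forecast of -15.0 kcal/mol for the reaction energy in electronic energy between the separate, relaxed molecules of the two sides at ωB97M-V/def2-TZVP//B3LYP-D3(BJ)/def2-SVP in the gas phase came out 12.5 kcal/mol too high.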